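At the reactant end of the path all the bonds are still those of the anion on the left of this scheme: `Fc1ccc([C:6]2([C:7](=[O:2])[N-:5][Br:9])CC2)cc1>>Fc1ccc([C:6]2([N:5]=[C:7]=[O:2])CC2)cc1.[Br-:9]`. The step drawn here, read from left to right, is a Hofmann rearrangement of an N-haloamide anion to an isocyanate and a halide ion.

I read a scheme like this by counting what each atom holds on either side. On the left, the anion carries a three-membered carbon ring and a fluorophenyl group. C6 is a carbon of that small ring, and it holds the fluorophenyl group and the carbonyl carbon C7. C7 holds O2 and N5, and N5 holds Br9 and the negative charge. On the right, the neutral product `[O:2]=[C:7]=[N:5][C:6]1(c2ccc(F)cc2)CC1` has N5 on C6, and C7 holds only N5 and O2. The negative charge now stands on Br9, which has left as `[Br-]`.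

Three bonds are drawn as forming or breaking: C6-N5 forms, C6-C7 breaks and N5-Br9 breaks. C7-N5 rises to a double bond. So the ring carbon C6 changes partner from C7 to N5, and Br9 departs from N5. Those are the drawn facts; what they leave open is where the energy goes and in what order the atoms move.

Two conventions come in here. Here the level is B3LYP-D3(BJ)/ma-def2-SVP (with p functions on hydrogen) in a conductor-like polarizable continuum model of water, energies are told in electronic energy and a barrier is measured from the minimum at the reactant end of the path, save where something else is named; the geometries were optimised in that medium too. By bond order is meant the Wiberg bond order in the IAO basis.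

Where on the path does the transition state lie? The transition state comes at 36% of the stretch of the path in which the bonds change. Look there at C6-N5, at C6-C7 and at N5-Br9. At 36% of the stretch of the path in which the bonds change, the electronic energy at B3LYP-D3(BJ)/ma-def2-SVP (with p functions on hydrogen) in a conductor-like polarizable continuum model of water is 13.8 kcal/mol above the minimum at the reactant end of the path, with C6-N5 at 2.04 Å (bond order 0.27), C6-C7 at 1.69 Å (0.59), N5-Br9 at 2.56 Å (0.32).

How high is the climb? The climb comes out as a barrier of 13.8 kcal/mol at B3LYP-D3(BJ)/ma-def2-SVP (with p functions on hydrogen) in a conductor-like polarizable continuum model of water, in electronic energy, above the minimum at the reactant end of the path. Beside it stands a barrier of 17.9 kcal/mol at ωB97M-V/def2-TZVP//B3LYP-D3(BJ)/ma-def2-SVP (with p functions on hydrogen) in a conductor-like polarizable continuum model of water, in electronic energy, above the minimum at the reactant end of the path.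

How far have the three bonds come at the transition state? At the transition state the three forming and breaking bonds stand, on average, at 42% of their change in bond order; under 40% counts as early and over 60% as late, so it is central; the per cent of the stretch measures something else, the place on the way.

Do the bonds change together or one after the other? Along the path N5-Br9 changes before C6-N5. N5-Br9 is half changed at 30% of the stretch of the path in which the bonds change, and C6-N5 is half changed at 51% of that stretch. Along the path the bonds change in one stage.

Then move on along the path to C6-N5 and C6-C7, and to the distance from N5 to Br9. At 74% of the stretch of the path in which the bonds change, the electronic energy at B3LYP-D3(BJ)/ma-def2-SVP (with p functions on hydrogen) in a conductor-like polarizable continuum model of water is 14.9 kcal/mol below the minimum at the reactant end of the path, with C6-N5 at 1.59 Å (bond order 0.78), C6-C7 at 2.01 Å (0.12), N5-Br9 at 3.01 Å (0.01). The point at 74% of that stretch is not the path's end: its energy stands 27.8 kcal/mol above the minimum at the product end of the path. The calculation finds a -42.7 kcal/mol reaction energy at B3LYP-D3(BJ)/ma-def2-SVP (with p functions on hydrogen) in a conductor-like polarizable continuum model of water, in electronic energy, between the minima at the two ends of the path.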